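How does one molecule take both a hydrogen and a carbon from a single carbon-hydrogen bond of propane? Look at the two reactants with me. One is `C=[C-:1][N+:5](=[NH2+])[CH-:2]N`, the other is propane, written with labels as `C[CH2:7]C`. In the charged partner, C1 is a vinylic carbon drawn with a negative charge, and it is bonded to N5. On the other side of N5 sits C2, also drawn with a negative charge and carrying an amino group. N5 itself is drawn positive and holds a double bond to a second, protonated nitrogen. In propane, C7 is the middle carbon, with two methyl groups and H7 on it.

Now read the product, `C=[CH:1][N:5](N)[CH:2](N)[CH:7](C)C`. What has to change? C7-H7 breaks. C1-H7 forms, and C2-C7 forms. The isopropyl group sits on C2 and the hydrogen on C1, with N5 between them. Count the reacting atoms: C1, N5, C2, C7, H7. That is a ring of five atoms at the transition state.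

Here are the questions you can put from the drawing alone. How far apart are the atoms of each changing bond at the saddle point? Has the hydrogen transfer come as far as the carbon-carbon bond?

Distances to begin with: the calculation gives 1.29 Å for C1-H7 and 2.80 Å for C2-C7 and 1.51 Å for C7-H7 at the transition state. To turn distances into shares of change you need a yardstick: charges are IAO charges and bond orders are Wiberg bond orders in the IAO basis, at B3LYP-D3(BJ)/def2-SVP on the data set's geometries. On the hydrogen, the calculation finds that C7-H7 stands at 61% of its change in bond order at the transition state, and C1-H7 stands at 62% of its change in bond order. And the carbon-carbon bond? Here C2-C7 stands at 20% of its change in bond order. Setting the two new bonds side by side, C1-H7 is further along than C2-C7 at the transition state. What charge sits on the carbon that gives up its hydrogen? The calculation gives a charge of -0.32 e on C7 at the transition state, next to a charge of 0.10 e on C2. Where does the saddle point stand between the two sides? By the calculation, the three forming and breaking bonds have made 48% of their change in bond order on average, and the saddle point is central.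

Now you may ask about energies, and a convention comes with them: energies are given in electronic energy at B3LYP-D3/TZVP in the gas phase, unless something else is named, and a barrier is counted from the separate reactants, each as the data set optimised it on its own. The saddle point and the energies, at B3LYP-D3/TZVP, come from the RGD1 data set, which assigned the saddle point to this reaction with a trained classifier and reports no path followed from it at a DFT level; ours, on the data set's geometries, are the bond orders and charges, at B3LYP-D3(BJ)/def2-SVP. How high is the climb? The calculation gives a 30.8 kcal/mol barrier in electronic energy at B3LYP-D3/TZVP in the gas phase (above the separate reactants, each as the data set optimised it on its own). How do the two sides compare? The calculation gives a -51.6 kcal/mol reaction energy in electronic energy at B3LYP-D3/TZVP in the gas phase (between the molecules of the two sides, each as the data set optimised it on its own). And the way back? For that the calculation gives a reverse barrier in electronic energy at B3LYP-D3/TZVP in the gas phase (above the product as the data set optimised it on its own) that comes to 82.5 kcal/mol.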